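`COC(=O)[c:9]1o[cH:2][cH:3][cH:8]1.CCC[CH:4]=[O:1]`

The ester group sits on C9, the ring carbon next to the ring oxygen, while C2 on the far side of that oxygen carries only hydrogen. The aldehyde carbon C4 carries the propyl chain and a hydrogen, and it is double-bonded to O1. The step as drawn is `COC(=O)[c:9]1o[cH:2][cH:3][cH:8]1.CCC[CH:4]=[O:1]>>CCC[C@H:4]1[C@@H:2]2O[C@@:9](C(=O)OC)([CH:8]=[CH:3]2)[O:1]1`. Two bonds form, C2-C4 and C9-O1. C4-O1 drops to a single bond, C2-C3 and C8-C9 drop to single bonds, and C3-C8 rises to a double bond. The path here is the endo one, with the reacting atoms in a ring of six. The step drawn here, read from left to right, is a hetero-Diels-Alder reaction of a diene with a heterodienophile.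

What should such a step cost? The forecaster reasoned that the furan ring would have to give up its ring stabilisation. The forecaster judged the carbon-oxygen double bond a strong bond and a poor match for the furan ring. The ester group on C9 was thought to dampen the reactivity of the ring further. The propyl chain was thought to weaken the aldehyde a little. Two new bonds and a cage should pay for the lost ring stabilisation and the lost carbonyl double bond, and the forecaster expected the reaction to end downhill.

Now the energies. Unless something else is named, an energy here is an electronic energy at ωB97M-V/def2-TZVP on geometries from B3LYP-D3(BJ)/def2-SVP in the gas phase and a barrier is counted from the separated molecules. The calculation gives a barrier of 28.8 kcal/mol above the separated molecules, in electronic energy at ωB97M-V/def2-TZVP//B3LYP-D3(BJ)/def2-SVP in the gas phase. As for the climb, the blind forecast of 31.0 kcal/mol for the barrier in electronic energy above the separated molecules at ωB97M-V/def2-TZVP//B3LYP-D3(BJ)/def2-SVP in the gas phase turned out 2.2 kcal/mol too high.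

A chemist planning a reaction needs more than the bare electronic figure. Zero-point energy brings us to a barrier of 30.5 kcal/mol above the separated molecules, in electronic energy with zero-point energy at ωB97M-V/def2-TZVP//B3LYP-D3(BJ)/def2-SVP in the gas phase. Enthalpy gives a barrier of 29.7 kcal/mol above the separated molecules, in enthalpy at ωB97M-V/def2-TZVP//B3LYP-D3(BJ)/def2-SVP in the gas phase. The free energy of activation is the enthalpy of activation minus temperature times the entropy of activation, the quantity that sets a rate. Its harmonic form comes out as a barrier of 44.0 kcal/mol above the separated molecules, in free energy (harmonic, 1 atm) at ωB97M-V/def2-TZVP//B3LYP-D3(BJ)/def2-SVP in the gas phase. Grimme's treatment of the low modes leads to a barrier of 44.7 kcal/mol above the separated molecules, in free energy (low modes after Grimme, 1 atm) at ωB97M-V/def2-TZVP//B3LYP-D3(BJ)/def2-SVP in the gas phase. The other standard state yields a barrier of 42.1 kcal/mol above the separated molecules, in free energy (harmonic, 1 M) at ωB97M-V/def2-TZVP//B3LYP-D3(BJ)/def2-SVP in the gas phase. Both choices at once give a barrier of 42.8 kcal/mol above the separated molecules, in free energy (low modes after Grimme, 1 M) at ωB97M-V/def2-TZVP//B3LYP-D3(BJ)/def2-SVP in the gas phase.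

The count can also start elsewhere, since the two partners can first sit together. Counted from that complex, the climb is a barrier of 33.2 kcal/mol above the complex of the two partners, in electronic energy at ωB97M-V/def2-TZVP//B3LYP-D3(BJ)/def2-SVP in the gas phase. The same zero shows a barrier of 37.3 kcal/mol above the complex of the two partners, in free energy (harmonic, 1 atm) at ωB97M-V/def2-TZVP//B3LYP-D3(BJ)/def2-SVP in the gas phase. Counted from the complex of the two partners the barrier in electronic energy at B3LYP-D3(BJ)/def2-SVP in the gas phase is 6.3 kcal/mol higher than counted from the separated molecules. One caution: in a basis of this size each partner borrows the other's basis functions once the two are close, which lowers the complex and the transition state by a few kcal/mol against the separated molecules (basis-set superposition).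

That leaves where the step leads. The two sides show a reaction energy that comes to 7.2 kcal/mol between the separate, relaxed molecules of the two sides, in electronic energy at ωB97M-V/def2-TZVP//B3LYP-D3(BJ)/def2-SVP in the gas phase. The blind forecast of -6.0 kcal/mol for the reaction energy in electronic energy between the separate, relaxed molecules of the two sides at ωB97M-V/def2-TZVP//B3LYP-D3(BJ)/def2-SVP in the gas phase turned out 13.2 kcal/mol too low. The path shows a reaction energy that comes to 12.3 kcal/mol between the minima at the two ends of the path, in electronic energy at ωB97M-V/def2-TZVP//B3LYP-D3(BJ)/def2-SVP in the gas phase. The geometry level shows a reaction energy that comes to 19.9 kcal/mol between the minima at the two ends of the path, in electronic energy at B3LYP-D3(BJ)/def2-SVP in the gas phase.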